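The reaction as drawn, `C=C/[CH:8]=[N+:1](/C)[O-:4].FC[C:5]#[CH:3]>>C=C[C@H:8]1[N:1](C)[O:4][C:5](CF)=[CH:3]1`, places a vinyl group on C8 of the nitrone and a methyl group on N1, which is bonded to the oxygen O4. On the alkyne, C5 carries a fluoromethyl group and C3 is the terminal carbon, bearing a hydrogen. As drawn, from left to right, this step is a 1,3-dipolar cycloaddition of a nitrone to an alkyne. Two bonds form, C8-C3 and O4-C5. In the drawing, C8-N1 drops to a single bond and C3-C5 drops to a double bond. The drawn product holds a five-membered ring made up of C8, N1, O4, C5 and C3.

The forecaster reasoned that the fluoromethyl group on C5 should lower the alkyne orbitals and trim the barrier a little. It reasoned that the vinyl group on C8 should stabilise the nitrone and raise the barrier a bit. The forecaster judged that both substituent effects should be small. The forecaster thought that the transition state would require bending the linear alkyne carbons. For the overall energy change, the forecaster argued that trading a triple bond and a formal dipole for two sigma bonds and a ring double bond should be strongly downhill. It thought that the lost conjugation of the vinyl group should temper that gain.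

The setting, unless another is named: electronic energy, ωB97M-V/def2-TZVP//B3LYP-D3(BJ)/def2-SVP, the gas phase, with a barrier measured from the separated molecules. For the climb to the saddle point, the calculation gives a barrier of 11.6 kcal/mol at ωB97M-V/def2-TZVP//B3LYP-D3(BJ)/def2-SVP in the gas phase, in electronic energy, above the separated molecules. The blind forecast of 14.5 kcal/mol for the barrier in electronic energy above the separated molecules at ωB97M-V/def2-TZVP//B3LYP-D3(BJ)/def2-SVP in the gas phase was 2.9 kcal/mol too high.

The count can also start from the complex that the two partners form. From that starting point, the climb comes out as a barrier of 17.9 kcal/mol at ωB97M-V/def2-TZVP//B3LYP-D3(BJ)/def2-SVP in the gas phase, in electronic energy, above the complex of the two partners.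

Now the level of theory. The barrier in electronic energy above the separated molecules in the gas phase, always with the saddle point and the minima on both sides as optimised at B3LYP-D3(BJ)/def2-SVP, comes to 8.0 kcal/mol at B3LYP-D3(BJ)/def2-SVP, 13.8 kcal/mol at B3LYP/6-31G(d), 10.0 kcal/mol at ωB97X-D/def2-SVP, 14.7 kcal/mol at ωB97X-D/def2-TZVP and 11.6 kcal/mol at ωB97M-V/def2-TZVP. Taking the shifts one at a time, set against B3LYP-D3(BJ)/def2-SVP, B3LYP/6-31G(d)//B3LYP-D3(BJ)/def2-SVP raises the barrier, counted from the separated molecules, by 5.8 kcal/mol; both barriers are in electronic energy in the gas phase. Next, set against B3LYP-D3(BJ)/def2-SVP, ωB97X-D/def2-SVP//B3LYP-D3(BJ)/def2-SVP raises the barrier, counted from the separated molecules, by 2.0 kcal/mol; both barriers are in electronic energy in the gas phase. Finally, set against B3LYP-D3(BJ)/def2-SVP, ωB97X-D/def2-TZVP//B3LYP-D3(BJ)/def2-SVP raises the barrier, counted from the separated molecules, by 6.7 kcal/mol; both barriers are in electronic energy in the gas phase.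

What remains is where the step leads. The path ends with a reaction energy of -41.4 kcal/mol at ωB97M-V/def2-TZVP//B3LYP-D3(BJ)/def2-SVP in the gas phase, in electronic energy, between the minima at the two ends of the path. The geometry's own level gives a reaction energy of -36.6 kcal/mol at B3LYP-D3(BJ)/def2-SVP in the gas phase, in electronic energy, between the minima at the two ends of the path. The two sides as free molecules give a reaction energy of -47.5 kcal/mol at ωB97M-V/def2-TZVP//B3LYP-D3(BJ)/def2-SVP in the gas phase, in electronic energy, between the separate, relaxed molecules of the two sides. The blind forecast of -41.0 kcal/mol for the reaction energy in electronic energy between the separate, relaxed molecules of the two sides at ωB97M-V/def2-TZVP//B3LYP-D3(BJ)/def2-SVP in the gas phase was 6.5 kcal/mol too high.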